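`C1N[C:8](=[O:7])N[CH2:2]1`

The bonds that change in this case lie in a ring of four atoms: C2, H2, O7 and C8. In the reactant `C1N[C:8](=[O:7])N[CH2:2]1`, a five-membered ring, the carbonyl carbon C8 carries the oxygen O7 and stands between two nitrogen atoms, and C2 is a ring methylene carbon attached to one of these nitrogen atoms; H2 is one of its hydrogen atoms. In the product `C1N[C@:8]2([OH:7])N[C@H:2]12`, the former H2 sits on O7 as a hydroxyl hydrogen, and C8 is joined directly to C2, so a three-membered ring of C8, C2 and the nitrogen atom between them is closed inside the old ring. Three bonds are redrawn. C8-C2 forms. O7-H2 forms. C2-H2 breaks. The double bond O7-C8 drops to a single bond.

The drawn structures leave several matters open. Where do the four atoms stand near the start of the stretch in which the bonds change, and what is the energy there? Where on that stretch does the transition state lie? How far has each of the three redrawn bonds come at that place? And how high is the barrier?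

Two conventions are needed before any of this can be taken up. For the bonding, bond orders are Wiberg bond orders in the IAO basis and charges are IAO charges. For the energies, unless something else is named, an energy here is an electronic energy at B3LYP-D3(BJ)/def2-SVP in the gas phase, and a barrier is counted from the minimum at the reactant end of the path.

The place to begin is close to the reactant end, where the distance across the ring from C8 to C2 and the distance from O7 to H2 are the quantities to watch. The calculation places a point there: 9% into the stretch of the path in which the bonds change, the electronic energy at B3LYP-D3(BJ)/def2-SVP in the gas phase stands at 67.4 kcal/mol above the minimum at the reactant end of the path; C8-C2 is 1.86 Å long (bond order 0.11), O7-H2 is 2.14 Å long (0.00), C2-H2 is 1.10 Å long (0.87).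

As for the form of the path, the path runs in one stage. The next thing to look at is the position of H2 between its old partner C2 and its new partner O7, along with the contact between the two carbon atoms. In the calculation, C2-H2 reaches half of its change at 53% of the stretch of the path in which the bonds change, and C8-C2 reaches half of its change at 67% of that stretch. For the bond to oxygen, O7-H2 reaches half of its change at 76% of that stretch.

At the top of the profile all three bonds can be inspected at once. There, 68% into the stretch of the path in which the bonds change, the electronic energy at B3LYP-D3(BJ)/def2-SVP in the gas phase stands at 139.2 kcal/mol above the minimum at the reactant end of the path; C8-C2 is 1.67 Å long (bond order 0.48), O7-H2 is 1.34 Å long (0.26), C2-H2 is 1.66 Å long (0.21). On the comparison of the breaking bond with each of the forming ones, at the transition state, C8-C2 is less advanced than C2-H2, and at the transition state, O7-H2 is less advanced than C2-H2. On the character of this saddle point, judged by how far the bond changes have come, the transition state is central.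

What remains is the height of the climb. On the path's own geometries the calculation gives a barrier of 139.2 kcal/mol in electronic energy above the minimum at the reactant end of the path at B3LYP-D3(BJ)/def2-SVP in the gas phase. A single-point evaluation on the same geometries gives a barrier of 133.8 kcal/mol in electronic energy above the minimum at the reactant end of the path at ωB97M-V/def2-TZVP//B3LYP-D3(BJ)/def2-SVP in the gas phase.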